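Start with what sits on the reacting atoms in `Fc1c(F)c(F)c([C:5]#[N+:7][S-:1])c(F)c1F.FC(F)(F)[C:2]#[CH:6]>>Fc1c(F)c(F)c(-[c:5]2[n:7][s:1][cH:6][c:2]2C(F)(F)F)c(F)c1F`. On the left you have two molecules. In one of them, C5 carries a pentafluorophenyl ring and is joined by a triple bond to N7, and N7 is joined to S1, which ends the chain. The formal charges are drawn as well: plus on N7, minus on S1. In the other molecule, C2 carries the trifluoromethyl group, C6 carries a single hydrogen, and a triple bond joins the two. Count the fluorines while you are there: five on the six-membered ring, three on the methyl carbon.

So what have you got? A chain of three atoms with C5 and S1 as its ends, and a pair of atoms, C2 and C6, that can bridge those ends. Which end meets which? The product `Fc1c(F)c(F)c(-[c:5]2[n:7][s:1][cH:6][c:2]2C(F)(F)F)c(F)c1F` tells you: C5 is bonded to C2, and S1 is bonded to C6. The carbon with the aryl ring therefore stands next to the carbon with the trifluoromethyl group, and sulfur stands next to the carbon with the hydrogen. Walk around the new ring of the product and you pass five atoms, with nitrogen and sulfur as neighbours.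

Which bonds have to change? C5-C2 forms and S1-C6 forms: those are the two new bonds. C5-N7 is drawn triple on the left and as a ring bond on the right, and C2-C6 is drawn the same way. The formal charges of N7 and S1 are gone from the drawn product. The aryl ring stays on C5 and the trifluoromethyl group stays on C2, with every carbon-fluorine bond as it was. How high is the pass between these two sides?

No structure was relaxed in a solvent: each number there rests on single points at the gas-phase geometries and is set against the gas phase; energies are electronic, at B3LYP-D3(BJ)/def2-SVP, the barrier counted from the complex of the two partners; 0.5 kcal/mol or less counts as about the same. This step has, in the calculation, a barrier of 11.4 kcal/mol in the gas phase. In the conductor-like model acetonitrile leaves the barrier unchanged to the tenth of a kcal/mol and toluene lowers it by 0.1 kcal/mol: both count as about the same as in the gas phase. In SMD acetonitrile raises the barrier by 0.3 kcal/mol and toluene raises it by 0.4 kcal/mol: both count as about the same as in the gas phase. Which of the two continuum models is used, the conductor-like one or SMD, moves the barrier by no more than 0.5 kcal/mol for either solvent. The charges are IAO charges. The labelled atoms are, as drawn, C5, N7 and S1 of the one molecule and C2 and C6 of the other: C5-C2 and S1-C6 form between them, and C5-N7 and C2-C6 are the triple bonds that end up as ring bonds. The labelled atoms bear 0.15 e more charge, whatever its sign, at the transition state than at the reactant end of the path. Take 100 steps computed alike whose labelled atoms bear over 0.10 e more charge, signs aside, at the transition state: acetonitrile in the conductor-like model lowers the barrier in 64 of them, leaves it about the same in 21 and raises it in 15; this step is among the 21 with about the same barrier; in SMD acetonitrile leaves this step's barrier about the same.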